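The reactant `C[n:3]1[n:2][c:4](-c2ccccc2F)[o:6][c:5]1=O` is built on a five-membered ring. N3 carries a methyl group and is bonded to N2 and C5. C5 holds the exocyclic carbonyl oxygen and is also bonded to O6. C4 is bonded to N2 and O6 and carries an ortho-fluorophenyl group. The reaction as drawn is `C[n:3]1[n:2][c:4](-c2ccccc2F)[o:6][c:5]1=O>>C[N-:3][N+:2]#[C:4]c1ccccc1F.O=[C:5]=[O:6]`. The step drawn here, read from left to right, is a loss of carbon dioxide from a 1,3,4-oxadiazol-2(3H)-one to a nitrile imine. Two ring bonds break in it, C4-O6 and N3-C5. C5-O6 rises to a double bond, and the drawn product has a triple bond at C4-N2. The ring atoms leave as two molecules, `C[N-][N+]#Cc1ccccc1F` and `O=C=O`.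

The forecaster reasoned that the amide-like link between N3 and C5 would be sacrificed. The forecaster expected the nitrile imine to be a high-energy dipole and carbon dioxide to be extremely stable. The fragmentation should then be electronically uphill, though not enormously. The aryl group on C4 should lower the energy of the dipole somewhat, and the methyl group on N3 should stabilize its negative terminus only weakly. The forecaster pictured a saddle point that would stand well above the products.

The question now is how high that saddle point stands. What follows is electronic energy at ωB97M-V/def2-TZVP on geometries from B3LYP-D3(BJ)/def2-SVP in the gas phase wherever nothing else is named, with each barrier counted from the reactant at its lowest located minimum. For this ring opening, the calculation finds a barrier of 59.2 kcal/mol in electronic energy above the reactant at its lowest located minimum at ωB97M-V/def2-TZVP//B3LYP-D3(BJ)/def2-SVP in the gas phase. The blind forecast of 45.0 kcal/mol for the barrier in electronic energy above the reactant at its lowest located minimum at ωB97M-V/def2-TZVP//B3LYP-D3(BJ)/def2-SVP in the gas phase lies 14.2 kcal/mol under the calculated value.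

The minimum at the reactant end of the path is a second starting point, and from it the count comes to a barrier of 59.2 kcal/mol in electronic energy above the minimum at the reactant end of the path at ωB97M-V/def2-TZVP//B3LYP-D3(BJ)/def2-SVP in the gas phase.

The same structures can also be taken through other levels of theory. Side by side, on the geometries optimised at B3LYP-D3(BJ)/def2-SVP, the saddle point's and those of the minima on both sides, the barrier in electronic energy above the reactant at its lowest located minimum in the gas phase comes to 53.0 kcal/mol at B3LYP-D3(BJ)/def2-SVP, 57.9 kcal/mol at M06-2X/def2-TZVP, 59.1 kcal/mol at PBE0-D3(BJ)/def2-SVP, 57.8 kcal/mol at ωB97X-D/def2-TZVP and 59.2 kcal/mol at ωB97M-V/def2-TZVP. Each of these levels can then be set beside the one that supplied the geometries. Set against B3LYP-D3(BJ)/def2-SVP, M06-2X/def2-TZVP//B3LYP-D3(BJ)/def2-SVP raises the barrier, counted from the reactant at its lowest located minimum, by 4.9 kcal/mol, both in electronic energy in the gas phase. In the second comparison, set against B3LYP-D3(BJ)/def2-SVP, PBE0-D3(BJ)/def2-SVP//B3LYP-D3(BJ)/def2-SVP raises the barrier, counted from the reactant at its lowest located minimum, by 6.1 kcal/mol, both in electronic energy in the gas phase. The third comparison completes the set: set against B3LYP-D3(BJ)/def2-SVP, ωB97X-D/def2-TZVP//B3LYP-D3(BJ)/def2-SVP raises the barrier, counted from the reactant at its lowest located minimum, by 4.8 kcal/mol, both in electronic energy in the gas phase.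

The step leads to the two products. The path ends with a 47.4 kcal/mol reaction energy in electronic energy between the minima at the two ends of the path at ωB97M-V/def2-TZVP//B3LYP-D3(BJ)/def2-SVP in the gas phase. The geometry's own level gives a 41.0 kcal/mol reaction energy in electronic energy between the minima at the two ends of the path at B3LYP-D3(BJ)/def2-SVP in the gas phase. Separation of the molecules yields a 51.9 kcal/mol reaction energy in electronic energy between the separate, relaxed molecules of the two sides at ωB97M-V/def2-TZVP//B3LYP-D3(BJ)/def2-SVP in the gas phase. The blind forecast of 20.0 kcal/mol for the reaction energy in electronic energy between the separate, relaxed molecules of the two sides at ωB97M-V/def2-TZVP//B3LYP-D3(BJ)/def2-SVP in the gas phase lies 31.9 kcal/mol under the calculated value.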